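A cyano group and a cyclopropyl ring are the two groups to read off the drawing of `N#C[c:2]1[cH:3][cH:4]o[cH:6]1.C1CC1[CH:8]=[O:9]>>N#C[C:2]1=[CH:3][C@H:4]2O[C@@H:6]1[O:9][C@@H:8]2C1CC1`.

The step drawn here, read from left to right, is a hetero-Diels-Alder reaction of a diene with a heterodienophile.

What are the two molecules on the left? One is a furan, a five-membered ring of C2, C3, C4, C6 and one oxygen, with the cyano group on C2. The other is cyclopropanecarbaldehyde, an aldehyde with its carbonyl carbon labelled C8 and its carbonyl oxygen labelled O9.

Which atoms react, and what sits on them? The ends of the diene are C4 and C6, the two ring carbons bonded to the furan oxygen. Each carries a hydrogen. C6 stands next to C2, the carbon with the cyano group, and C4 stands next to C3, which carries a hydrogen. At the other partner, C8 carries the cyclopropyl ring and a hydrogen.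

Which bonds are new, and which are gone? Two bonds form: C4-C8 and C6-O9. The double bond C8-O9 drops to a single bond. C4-C3 drops to a single bond, C2-C6 drops to a single bond, and C3-C2 rises to a double bond.

What stands on the right? One bicyclic molecule. A new six-membered ring holds C2, C3, C4, C8, O9 and C6, and the furan oxygen bridges C4 and C6. C6 carries two oxygens, and C4, C6 and C8 are drawn as stereocentres.

Throughout this class two molecules become one; the two reaction energies told here are taken between the separate, relaxed molecules of the two sides, as the product side's energy less the reactant side's; everything here is at B3LYP-D3(BJ)/def2-SVP in the gas phase, the geometries and harmonic frequencies too; free energies are for ideal gases at 298.15 K, each species at 1 atm.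

This step's reaction energy: 8.6 kcal/mol in electronic energy, 26.0 kcal/mol in free energy; the correction is +17.4 kcal/mol.

By itself the entropy term is +14.8 kcal/mol: of two molecules' translation and rotation only one molecule's is left in the product; the rest of the correction, +2.6 kcal/mol, is zero-point energy and thermal enthalpy.

Leaving the class aside and counting all 22,021 computed steps in which two molecules become one, none larger than 28 non-hydrogen atoms, around a median of +18.1 kcal/mol, four in five of the corrections lie from +16.1 kcal/mol to +19.7 kcal/mol; a step of an unknown class can go by this: add 18.1 kcal/mol to its electronic reaction energy, give or take 2.0 kcal/mol. The margin is too narrow for some kinds of joining, though, whose correction is only about 15 kcal/mol.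

The 648 steps counted for this class have their median correction at +18.7 kcal/mol, and four in five of the corrections lie between +17.1 kcal/mol and +19.4 kcal/mol; this step lies inside that range.

The reaction energy in free energy of a further step of this class is estimated by its electronic reaction energy plus 18.7 kcal/mol, the margin being 1.6 kcal/mol, that range's farthest reach from its median; such a margin covers the correction alone and says nothing of how accurate either reaction energy is.

This step by the coarser rule: 26.7 kcal/mol, against 26.0 kcal/mol from the calculation, a gap of 0.7 kcal/mol, inside that rule's margin of 2.0 kcal/mol.

With the class's median instead, 8.6 kcal/mol plus 18.7 kcal/mol makes 27.3 kcal/mol, 1.3 kcal/mol away from the computed 26.0 kcal/mol, inside the class's margin of 1.6 kcal/mol; of the two the rule by the count of molecules lands nearer.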